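The five-membered ring with its sulfur, the amine carrying a propyl chain and a quinoline, and the benzene ring with its two chlorines all stay the same on both sides of this step. Here's the molecule, labels and all: `[c:9]1([cH:7]cc(Cl)c[c:8]1[Cl:1])-[c:3]1[c:2]([CH3:4])sc(N(c2c3cccnc3ccc2)CCC)[n:5]1`. The source of the energies and coordinates is a neural network potential, OrbMol v2. The moving part is C9-C3, and I picture the benzene ring spinning on it while everything else sits still. No bond forms or breaks: this is the passage of two linked aromatic rings through a common plane. Next to the axis, C8 bears a chlorine, C7 bears a hydrogen, C2 bears a methyl group and N5 is bare. The second chlorine sits on the ring carbon opposite C9, on the line of the axis, and the spin just carries it around. The amine hangs off the carbon between the sulfur and N5, out of the way of the turning ring.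

Questions for myself. Which edge of the benzene ring passes which neighbour? How near does the chlorine get to N5, and how near do the hydrogens get on the other edge? Does the axis stretch, and does the angle at C3 open up? How tall is the barrier, and do the two ends come out level?

Now the shape along the path. The angle between the two ring planes goes from about 60° at the outset to 0° at the top and to about 65° at the finish. In the flat form C8 lines up with N5, and C7 with C2, and the dihedral angle C8-C9-C3-C2 measures 180° at the top. Where C8 passes N5, the nearest approach is Cl1···N5 at 2.85 Å. On the edge where C7 faces C2, the closest contact at the top is H7···H4 at 2.07 Å. Next, the axis and the angle beside it. C9-C3 stands at 1.49 Å at the top, against 1.48 Å at the outset and 1.48 Å at the finish. At the top the angle C9-C3-C2 comes to 127°; it is 124° at the outset and 125° at the finish. The potential mimics ωB97M-V in def2-TZVPD.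

On to the energies. Values are gas-phase electronic energy, counted from the starting form. The path goes over a saddle point 8.0 kcal/mol above the start. The path was followed from one initial conformer. The end minus the start comes to 0.3 kcal/mol, and the two count as level. A second flat form, C8 beside C2, was left out.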